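Note to self on this step. The forecaster saw the structures, the bonds that change, the level, the medium and what was asked, and it saw no number of the calculation.

The reaction as drawn: `O=C1CC[N+:9](=[CH2:7])[N-:5]1.C/[CH:2]=[CH:3]\[N+](=O)[O-]>>C[C@@H:2]1[N:5]2C(=O)CC[N:9]2[CH2:7][C@@H:3]1[N+](=O)[O-]`. The step drawn here, read from left to right, is a 1,3-dipolar cycloaddition of an azomethine imine to an alkene. Partner A is `[CH2:7]=[N+:9]1CCC(=O)[N-:5]1`, which bears N5, C7 and N9, and partner B is `C/[CH:2]=[CH:3]\[N+](=O)[O-]`, which bears C2 and C3.

Reading the drawing: in partner A, N9 carries the terminal methylene C7 and is bonded to N5, and both nitrogens sit in a five-membered ring that also holds a carbonyl group next to N5. In partner B, C2 bears a methyl group and C3 bears the nitro group. Two bonds form, C7-C3 and N5-C2, and a new ring closes onto the old one. C7-N9 drops to a single bond, and C3-C2 drops to a single bond.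

The forecaster mistook C7 for the nucleophilic end of the dipole, which in an azomethine imine is the terminal nitrogen, N5. It reasoned, also mistakenly, that the nitro-bearing C3 should be strongly electrophilic and that C2 should be only weakly so; in fact the nitro group makes the far carbon, C2, the electrophilic one. From these mistaken premises the forecaster expected C7-C3 to be clearly shorter than N5-C2 at the saddle point. The forecaster judged that a stabilised and polarisable dipole meeting a powerful acceptor should keep the barrier down. The forecaster concluded that both bonds should still be long and the partners only modestly distorted, so the transition state should be early.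

Now the calculation. The path runs in one stage. The setting, unless another is named: electronic energy, ωB97M-V/def2-TZVP//B3LYP-D3(BJ)/def2-SVP, the gas phase, with a barrier measured from the separated molecules. The climb to the saddle point comes to a 4.4 kcal/mol barrier in electronic energy above the separated molecules at ωB97M-V/def2-TZVP//B3LYP-D3(BJ)/def2-SVP in the gas phase. The blind forecast of 11.0 kcal/mol for the barrier in electronic energy above the separated molecules at ωB97M-V/def2-TZVP//B3LYP-D3(BJ)/def2-SVP in the gas phase was 6.6 kcal/mol too high. The whole step comes with a -46.0 kcal/mol reaction energy in electronic energy between the separate, relaxed molecules of the two sides at ωB97M-V/def2-TZVP//B3LYP-D3(BJ)/def2-SVP in the gas phase.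

What does reaching the saddle point cost each partner? The electronic distortion energy of partner B at B3LYP-D3(BJ)/def2-SVP in the gas phase, 13.8 kcal/mol, is larger than that of partner A, 11.6 kcal/mol. Their contact at that point brings an electronic interaction energy of -26.9 kcal/mol between the two distorted partners at the transition state at B3LYP-D3(BJ)/def2-SVP in the gas phase. Among the frontier orbitals, the gap from the HOMO of partner A to the LUMO of partner B at B3LYP-D3(BJ)/def2-SVP, 3.7 eV, is smaller than the gap from the HOMO of partner B to the LUMO of partner A at B3LYP-D3(BJ)/def2-SVP, 6.3 eV.

On to the geometry. The optimised saddle point has a C7-C3 distance of 2.20 Å at the transition state. The forecast of 2.15 Å for C7-C3 was 0.05 Å too short, which counts as a hit. The other forming bond stands at an N5-C2 distance of 2.10 Å. The forecast of 2.45 Å for N5-C2 was 0.35 Å too long. The guess that C7-C3 would be clearly shorter than N5-C2 does not hold: N5-C2 is the shorter of the two. For comparison, the path closes with a C7-C3 distance of 1.53 Å at the product end of the path and an N5-C2 distance of 1.44 Å.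

Charges are IAO charges and bond orders are Wiberg bond orders in the IAO basis, at B3LYP-D3(BJ)/def2-SVP. How far have the forming bonds come by the saddle point? C7-C3 has covered 36% of the way to its product bond order at the transition state, and N5-C2 has covered 40% of the way to its product bond order. Among the drawn double bonds, the same point has C7-N9 with a bond order of 1.41 and C3-C2 with a bond order of 1.37. The two new bonds come with a synchronicity of 0.95 at the transition state. The two forming bonds have made 38% of their change in bond order on average at the transition state. As for where the saddle point lies on the path, the blind forecast that the transition state would be early holds: the saddle point is early.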